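I read the drawing first: `c1(n2cnc(C)c2cnn1C[CH:9]=[CH2:7])=O.C1CC(CCC1)[C:3]#[N+:8][O-:6]>>n1n(c(n2cnc(c2c1)C)=O)C[C@@H:9]1[O:6][N:8]=[C:3]([CH2:7]1)C1CCCCC1`. C9 carries a methylene group, and that methylene joins it to a ring nitrogen of the bicyclic heterocycle. C7 is a bare methylene end. C3 carries the cyclohexyl group and is bonded to N8, and N8 is bonded to O6.

The reaction is a cycloaddition of a nitrile oxide to a terminal alkene.

Two bonds must form: C7-C3 and C9-O6. C7-C9 becomes a single bond, and C3-N8 drops from a triple to a double bond. The new ring holds C3, N8, O6, C9 and C7. I commit to that much from the drawing.

Now, what would one expect? The forecaster was given the drawings, the changing bonds, the method and the questions, and no number. The forecaster reasoned that the methylene spacer would insulate the alkene from the heterocycle. The forecaster expected an ordinary, slightly deactivated allyl alkene. The forecaster judged that the cyclohexyl group would add little electronic effect. The forecaster judged that a small nitrile oxide on a simple alkene would be the baseline. The forecaster reasoned that the flat, polar heterocycle could make dispersion and dipolar contact with the nitrile oxide in the gas phase. That contact should pull the barrier below the baseline.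

The forecaster pictured an early transition state for a strongly exothermic ring closure. It reasoned that C7-C3 should be the shorter forming bond, because C3 would be the main site of orbital overlap with C7. The forecaster expected C9-O6 to be the longer one, because the substituent at C9 should hinder its approach a little. A neural network potential named OrbMol v2 yielded both energies and geometries. The potential aims to copy ωB97M-V with def2-TZVPD. A small network taught on similar steps at the potential's target DFT level corrected both geometries and energies.

I turn to the saddle point. The computed structure shows lengths of 2.16 Å for C7-C3 and 2.26 Å for C9-O6 at the saddle. For the carbon-carbon bond, the forecast of 2.24 Å for C7-C3 was 0.08 Å too long. The guess of 2.38 Å for C9-O6 came out 0.12 Å too long. The product side has C7-C3 measuring 1.51 Å at the product end of the path and C9-O6 at 1.44 Å at the product end.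

Next comes the bonding at the saddle point: Wiberg bond orders and charges are those of GFN2-xTB. The forming bonds show a bond order of 0.27 for C7-C3 at the transition state and a bond order of 0.20 for C9-O6. Beside them I find a bond order of 1.69 for C7-C9, a bond order of 2.11 for C3-N8 and a bond order of 1.35 for N8-O6.

How high is the step? Gas-phase electronic energy is meant, counted from the separate molecules. The climb comes out as a 10.9 kcal/mol barrier. The blind forecast of 9.0 kcal/mol for the barrier was 1.9 kcal/mol too low. A single starting conformer lies behind the barrier.

Where does the step end? I close it with a -51.3 kcal/mol reaction energy between the isolated, relaxed molecules of both sides.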